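On the left of `C/[N+:8]([CH2-:4])=[CH:5]/[C:7](C)=[O:3].Cl[C:1]#[CH:6]>>C[N:8]1[CH2:4][C:1](Cl)=[CH:6][C@H:5]1[C:7](C)=[O:3]`, nitrogen N8 carries a methyl group and the formal positive charge. It is bonded to two carbons: C4, a methylene end with the formal negative charge, and C5, joined by the double bond, which bears a hydrogen and, through C7, an acetyl group. In the other molecule, `[CH:6]#[C:1]Cl`, C1 bears the chlorine and C6 a hydrogen.

Two bonds must form, C5-C6 and C4-C1. So the chlorine-bearing carbon C1 is joined to the methylene carbon C4, and the acetyl-bearing carbon C5 to C6. The bond C5-N8 goes from double to single, and the bond C6-C1, drawn triple on the left, is drawn double in the product `CC(=O)[C@@H]1C=C(Cl)CN1C`, whose ring has five members. The step drawn here, read from left to right, is a 1,3-dipolar cycloaddition of an azomethine ylide to an alkyne.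

Where do the structures of this step come from? The saddle point and the minima on both sides were optimised at B3LYP-D3(BJ)/def2-SVP. Every other level named below is a single point on those same structures.

How high is the barrier on these structures, and by how much does the number differ from one level to another? Unless something else is named, barriers are counted from the separated molecules and given in electronic energy, in the gas phase, at B3LYP-D3(BJ)/def2-SVP.

The differences come first. Same basis set to begin with: set against B3LYP-D3(BJ)/def2-SVP, B3LYP/def2-SVP//B3LYP-D3(BJ)/def2-SVP raises the barrier, counted from the separated molecules, by 7.5 kcal/mol; both barriers are in electronic energy in the gas phase. Same functional, other basis set next: set against B3LYP-D3(BJ)/def2-SVP, B3LYP-D3(BJ)/def2-TZVP//B3LYP-D3(BJ)/def2-SVP raises the barrier, counted from the separated molecules, by 2.5 kcal/mol; both barriers are in electronic energy in the gas phase. A further level on that basis set: set against B3LYP-D3(BJ)/def2-SVP, PBE0-D3(BJ)/def2-TZVP//B3LYP-D3(BJ)/def2-SVP raises the barrier, counted from the separated molecules, by 1.3 kcal/mol; both barriers are in electronic energy in the gas phase. Another on it: set against B3LYP-D3(BJ)/def2-SVP, ωB97M-V/def2-TZVP//B3LYP-D3(BJ)/def2-SVP raises the barrier, counted from the separated molecules, by 3.2 kcal/mol; both barriers are in electronic energy in the gas phase. Back on the basis set of the geometry: set against B3LYP-D3(BJ)/def2-SVP, ωB97X-D/def2-SVP//B3LYP-D3(BJ)/def2-SVP raises the barrier, counted from the separated molecules, by 2.6 kcal/mol; both barriers are in electronic energy in the gas phase.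

How high, in that case, does the saddle point stand at each level? Keeping the structures of the saddle point and of the minima on both sides as B3LYP-D3(BJ)/def2-SVP gave them, the barrier in electronic energy above the separated molecules in the gas phase is 2.8 kcal/mol at B3LYP-D3(BJ)/def2-SVP, 10.3 kcal/mol at B3LYP/def2-SVP, 5.3 kcal/mol at B3LYP-D3(BJ)/def2-TZVP, 4.1 kcal/mol at PBE0-D3(BJ)/def2-TZVP, 6.0 kcal/mol at ωB97M-V/def2-TZVP and 5.4 kcal/mol at ωB97X-D/def2-SVP.

The other end of the step remains: how far apart do the two sides of the drawn reaction lie? For the step as a whole, the calculation arrives at a reaction energy of -75.4 kcal/mol in electronic energy between the separate, relaxed molecules of the two sides at B3LYP-D3(BJ)/def2-SVP in the gas phase. Alongside it stands a reaction energy of -68.6 kcal/mol in electronic energy between the separate, relaxed molecules of the two sides at B3LYP/def2-SVP//B3LYP-D3(BJ)/def2-SVP in the gas phase. Next comes a reaction energy of -68.9 kcal/mol in electronic energy between the separate, relaxed molecules of the two sides at B3LYP-D3(BJ)/def2-TZVP//B3LYP-D3(BJ)/def2-SVP in the gas phase. The list goes on with a reaction energy of -79.6 kcal/mol in electronic energy between the separate, relaxed molecules of the two sides at PBE0-D3(BJ)/def2-TZVP//B3LYP-D3(BJ)/def2-SVP in the gas phase. After that stands a reaction energy of -78.7 kcal/mol in electronic energy between the separate, relaxed molecules of the two sides at ωB97M-V/def2-TZVP//B3LYP-D3(BJ)/def2-SVP in the gas phase. The list closes with a reaction energy of -83.8 kcal/mol in electronic energy between the separate, relaxed molecules of the two sides at ωB97X-D/def2-SVP//B3LYP-D3(BJ)/def2-SVP in the gas phase.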